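In `Brc1ccc([C:8]#[N+:7][S-:5])cc1.CS[CH:3]=[CH2:2]>>CS[C@@H:3]1[S:5][N:7]=[C:8](c2ccc(Br)cc2)[CH2:2]1`, the bonds that have to be made are C8-C2 and S5-C3, and no bond is broken outright: C8-N7 is drawn triple on the left and double on the right, and C2-C3 drops to a single bond. The reactant that supplies three ring atoms is a nitrile sulfide, `[S-:5][N+:7]#[C:8]c1ccc(Br)cc1`: a chain of C8, N7 and S5, with a formal positive charge on N7 and a formal negative charge on S5. C8 bears a phenyl ring with bromine at the para position. Its partner is methyl vinyl sulfide, `[CH2:2]=[CH:3]SC`, whose alkene carbons are C3, which bears the methylthio group, and C2, a methylene end. The chain and the alkene join at their ends, so a ring closes, and the change as drawn is a dipolar cycloaddition. The product `CS[C@H:3]1[CH2:2][C:8](c2ccc(Br)cc2)=[N:7][S:5]1` contains a five-membered ring running from C3 through S5, N7, C8 and C2 back to C3. The labels fix the orientation: C8 bonds to the methylene end C2, and S5 bonds to C3. C3 thus carries two sulfur atoms, S5 in the ring and the sulfur of the methylthio group, and it is a stereocentre, drawn as one enantiomer. C2 stays a methylene group, now placed between C3 and C8. C8 goes from two neighbours to three: the aryl carbon, N7 and C2. S5 goes from one neighbour to two, and the bond between sulfur and nitrogen is single on both sides. The product bears no formal charges. C8-C2 and S5-C3 form in the same step. No structure was relaxed in a solvent: each number there rests on single points at the gas-phase geometries and is set against the gas phase; energies are electronic, at B3LYP-D3(BJ)/def2-SVP, the barrier counted from the complex of the two partners; 0.5 kcal/mol or less counts as about the same. For this step, the calculation finds a barrier of 11.6 kcal/mol in the gas phase. For acetonitrile, the conductor-like model lowers the barrier by 0.2 kcal/mol; SMD lowers it by 0.5 kcal/mol: both count as about the same as in the gas phase. For toluene, the conductor-like model lowers the barrier by 0.1 kcal/mol; SMD lowers it by 0.1 kcal/mol: both count as about the same as in the gas phase. In the conductor-like model the barrier comes out about the same in acetonitrile and in toluene: 0.1 kcal/mol apart. The methyl group and the bromine carry no label and stay unchanged from reactant to product. By charge is meant the IAO charge. The labelled atoms are, as drawn, S5, N7 and C8 of the nitrile sulfide and the alkene carbons C2 and C3 of the vinyl sulfide; at them C8-C2 and S5-C3 form, C8-N7 goes from triple to double, and C2-C3 drops to a single bond. At the transition state the labelled atoms bear about as much charge, signs aside, as at the reactant end of the path. Of every 100 steps computed alike whose labelled atoms bear about as much charge, signs aside, at the transition state, acetonitrile in the conductor-like model lowers the barrier in 46, leaves it about the same in 36 and raises it in 18: this step is one of the 36 with about the same barrier; in SMD acetonitrile leaves this step's barrier about the same.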